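`CS[C:7](=[S:4])[O:5][c:3]1ccccc1COC(C)=O`

C3-S4 forms and C3-O5 breaks in `CS[C:7](=[S:4])[O:5][c:3]1ccccc1COC(C)=O>>CS[C:7]([S:4][c:3]1ccccc1COC(C)=O)=[O:5]`. The step drawn here, read from left to right, is a 1,3 shift of an aryl group from oxygen to sulfur in O-aryl thiono compounds.

What else has to change around these two bonds? On the left, the ring carbon C3 holds O5, and O5 is joined to C7, which carries double-bonded S4 and a methylthio group. On the right, C3 holds S4, and O5 is the double-bonded atom on C7. O5-C7 rises to a double bond, and C7-S4 drops to a single bond. The ring carbon next to C3 bears a methylene group with an ester on it, and this side chain stays intact as drawn.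

How far from C3 do S4 and O5 stand at the saddle point? The optimised structure has lengths of 2.31 Å for C3-S4 and 1.87 Å for C3-O5 at the transition state. The ends of the path carry a C3-O5 distance of 1.39 Å at the reactant end of the path and a C3-S4 distance of 1.79 Å at the product end of the path.

Has one of the two bonds at C3 come further than the other? By bond order is meant the Wiberg bond order in the IAO basis, by charge the IAO charge, at B3LYP-D3(BJ)/def2-SVP. C3-S4 stands at 51% of its change in bond order at the transition state, and C3-O5 stands at 55% of its change in bond order. At the transition state, C3-O5 and C3-S4 are about equally far along, and the calculation arrives at a synchronicity of 0.96 at the transition state.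

What has happened meanwhile in the bonds to C7? The saddle point has a bond order of 1.42 for O5-C7 at the transition state and a bond order of 1.33 for C7-S4.

How does charge shift on the two atoms that trade places at C3? O5 carries a charge of -0.29 e on O5 at the reactant end of the path and a charge of -0.38 e on O5 at the transition state. S4 carries a charge of -0.15 e on S4 at the reactant end of the path and a charge of -0.05 e on S4 at the transition state.

Where on the path does this structure lie, and does the path pass through more than one stage? The saddle point is central, and along the path the bonds change in one stage.

How high is the climb to it? Unless something else is named, an energy here is an electronic energy at PBE0-D3(BJ)/def2-TZVP on geometries from B3LYP-D3(BJ)/def2-SVP in the gas phase and a barrier is counted from the reactant at its lowest located minimum. On the geometries optimised at B3LYP-D3(BJ)/def2-SVP, the saddle point's and those of the minima on both sides, the barrier in electronic energy above the reactant at its lowest located minimum in the gas phase comes to 41.9 kcal/mol at B3LYP-D3(BJ)/def2-SVP, 45.1 kcal/mol at M06-2X/6-311+G(d,p), 46.4 kcal/mol at M06-2X/6-31G(d), 45.7 kcal/mol at M06-2X/def2-TZVP and 40.9 kcal/mol at PBE0-D3(BJ)/def2-TZVP.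

Where does the step end? The path closes with a reaction energy of -14.0 kcal/mol at PBE0-D3(BJ)/def2-TZVP//B3LYP-D3(BJ)/def2-SVP in the gas phase, in electronic energy, between the reactant and the product, each at its lowest located minimum.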